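Let us put the step on the board: `CCOC(=O)[C:6]#[N+:1][S-:5].CCC[C:9]#[N:4]>>CCC[c:9]1[s:5][n:1][c:6](C(=O)OCC)[n:4]1`.

The bonds to make are C6-N4 and S5-C9. Two bonds form. S5 keeps its bond to N1. C6-N1 and N4-C9 are each drawn triple on the left, and both stand inside the ring on the right. The product is a ring of five atoms. The ester group stays on C6 and the propyl chain stays on C9.

The step drawn here, read from left to right, is a 1,3-dipolar cycloaddition of a nitrile sulfide to a cyano group.

We want a number to write beside the saddle point of this step. How high is it? In which kind of energy do we quote it, and from which starting point?

Here the level is ωB97M-V/def2-TZVP//B3LYP-D3(BJ)/def2-SVP in the gas phase, energies are told in electronic energy and a barrier is measured from the separated molecules, save where something else is named. For our step the calculation gives an 8.0 kcal/mol barrier at ωB97M-V/def2-TZVP//B3LYP-D3(BJ)/def2-SVP in the gas phase, in electronic energy, above the separated molecules.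

Now we walk through the kinds of energy, starting from that bare electronic value. Next to it we write an 8.6 kcal/mol barrier at ωB97M-V/def2-TZVP//B3LYP-D3(BJ)/def2-SVP in the gas phase, in electronic energy with zero-point energy, above the separated molecules. Then comes an 8.4 kcal/mol barrier at ωB97M-V/def2-TZVP//B3LYP-D3(BJ)/def2-SVP in the gas phase, in enthalpy, above the separated molecules.

The free energy of activation is the difference in Gibbs energy between the transition state and the reactants, each in its standard state. That quantity appears here as a 20.8 kcal/mol barrier at ωB97M-V/def2-TZVP//B3LYP-D3(BJ)/def2-SVP in the gas phase, in free energy (harmonic, 1 atm), above the separated molecules. The low modes get their own treatment next, and the board carries a 21.9 kcal/mol barrier at ωB97M-V/def2-TZVP//B3LYP-D3(BJ)/def2-SVP in the gas phase, in free energy (low modes after Grimme, 1 atm), above the separated molecules. Then we turn to the other standard state, where we write an 18.9 kcal/mol barrier at ωB97M-V/def2-TZVP//B3LYP-D3(BJ)/def2-SVP in the gas phase, in free energy (harmonic, 1 M), above the separated molecules. Both choices at once leave us with a 20.0 kcal/mol barrier at ωB97M-V/def2-TZVP//B3LYP-D3(BJ)/def2-SVP in the gas phase, in free energy (low modes after Grimme, 1 M), above the separated molecules.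

One question stays open: from where do we count? The two partners can also be taken as the complex they form, a minimum at the reactant end of the path, and that minimum is a second zero. Over it the calculation finds a 16.2 kcal/mol barrier at ωB97M-V/def2-TZVP//B3LYP-D3(BJ)/def2-SVP in the gas phase, in electronic energy, above the complex of the two partners. From the same complex we also write a 17.2 kcal/mol barrier at ωB97M-V/def2-TZVP//B3LYP-D3(BJ)/def2-SVP in the gas phase, in free energy (harmonic, 1 atm), above the complex of the two partners.

Where does the step lead? The path has a -50.3 kcal/mol reaction energy at ωB97M-V/def2-TZVP//B3LYP-D3(BJ)/def2-SVP in the gas phase, in electronic energy, between the minima at the two ends of the path. The step shows a -41.1 kcal/mol reaction energy at B3LYP-D3(BJ)/def2-SVP in the gas phase, in electronic energy, between the minima at the two ends of the path.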